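Bonds to make and break in `C=C/[CH:6]=[N+:4](/C)[O-:2].CC(=O)[C:5]#[CH:9]>>C=C[C@@H:6]1[N:4](C)[O:2][CH:9]=[C:5]1C(C)=O`: C6-C5 and O2-C9 form, and no bond breaks outright. As drawn, from left to right, this step is a 1,3-dipolar cycloaddition of a nitrone to an alkyne.

Molecule by molecule, for later me. The nitrone is `C=C/[CH:6]=[N+:4](/C)[O-:2]`. C6 carries one hydrogen and a vinyl group and is double-bonded to N4. N4 carries a methyl group and O2, and it has the formal plus charge. O2 has the formal minus charge and is bonded to N4 alone. The three atoms C6, N4 and O2 stand in a row, and the two ends of that row, C6 and O2, are the atoms that take on new bonds.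

The other molecule is `CC(=O)[C:5]#[CH:9]`. C5 and C9 are the two carbons of the triple bond. C9 is the terminal end and carries one hydrogen. C5 carries an acetyl group, attached through its carbonyl carbon.

The pairing: C6 bonds to C5, the carbon with the acetyl group, and O2 bonds to C9, the carbon with the hydrogen. C6-N4 drops to a single bond. C5-C9 goes from a triple bond to a double bond. The vinyl double bond and the acetyl carbonyl are on no list of changes.

New in the product, `C=C[C@H:6]1[C:5](C(C)=O)=[CH:9][O:2][N:4]1C`, is a ring of five atoms: C6, N4, O2, C9 and C5, with the C5-C9 double bond inside it. C6 is now a stereocentre, and the formal charges on N4 and O2 are gone.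

On geometries from B3LYP-D3(BJ)/def2-SVP throughout: electronic energies in the gas phase, with barriers from the separated molecules. Between B3LYP/def2-SVP and B3LYP-D3(BJ)/def2-SVP this step's barrier moves by -8.0 kcal/mol: from 11.9 kcal/mol to 3.9 kcal/mol. Eight of ten of the 194 steps of its class computed alike show a move between -9.1 kcal/mol and -6.1 kcal/mol, with a median of -7.7 kcal/mol: this step lies inside that span. A next step of this class computed alike: its barrier at B3LYP/def2-SVP plus the class's median, give or take 1.6 kcal/mol, is what to expect at B3LYP-D3(BJ)/def2-SVP: it held in eight of ten or more of these steps. On this step itself 11.9 kcal/mol with the median added gives 4.2 kcal/mol, 0.3 kcal/mol from the 3.9 kcal/mol at B3LYP-D3(BJ)/def2-SVP: within that allowance.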